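Start with the groups on the reacting atoms, as you see them drawn: `CC(=O)[C:6]#[N+:4][O-:2].CC(=O)[C:7]#[CH:8]>>CC(=O)[c:6]1[n:4][o:2][cH:8][c:7]1C(C)=O`. As drawn, from left to right, this step is a 1,3-dipolar cycloaddition of a nitrile oxide to an alkyne.

What sits where in `CC(=O)[C:6]#[N+:4][O-:2]`, the nitrile oxide? Its carbon, C6, carries an acetyl group and is joined by a triple bond to N4. N4 bears the formal positive charge and holds O2, which bears the formal negative charge. Now look at `[CH:8]#[C:7]C(C)=O`, the alkyne. Its triple bond runs between C7, which carries a further acetyl group, and C8, which carries a hydrogen atom. Which new bonds do you need? There are two: C6-C7 forms, and O2-C8 forms. And what becomes of the triple bonds? In `CC(=O)[c:7]1[cH:8][o:2][n:4][c:6]1C(C)=O`, C6-N4 is drawn as a double bond, and so is C7-C8. The drawn product is a five-membered ring running C6, N4, O2, C8, C7, with its two acetyl groups on the neighbouring ring atoms C6 and C7.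

One level serves throughout, B3LYP-D3(BJ)/def2-SVP, and the energies are electronic; the structures are the gas-phase ones throughout, and a solvent model is laid on them in single-point calculations; each barrier stands above the separated molecules. For this step the calculation gives a barrier of 5.8 kcal/mol in the gas phase and of 7.0 kcal/mol in a conductor-like polarizable continuum model of toluene, a shift of +1.2 kcal/mol with the change of medium. Taking the 285 counted steps of the class together, the shift of the barrier has +1.1 kcal/mol as its median and +0.6 kcal/mol to +1.6 kcal/mol as the span of eight in ten; this step is one of the counted; it lies within that span. When a further step of the class is taken up, the barrier in the gas phase plus 1.1 kcal/mol serves as the estimate of the one in the conductor-like model of toluene; the margin that goes with the estimate is 0.5 kcal/mol (so far does the span reach from its median); the margin takes up the spread of the shift: how near a continuum model comes to a real solvent is another matter. On the present step 5.8 kcal/mol plus 1.1 kcal/mol comes out at 6.9 kcal/mol; computed in the conductor-like model of toluene, the barrier is 7.0 kcal/mol; the gap, 0.1 kcal/mol, lies inside the margin; the barrier in the gas phase, left as it is, lies 1.2 kcal/mol from the value computed in the conductor-like model of toluene.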